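`C=[CH:3][O:2]O.C/[CH:6]=[CH:4]\N`

C6-C3 and C4-O2 must form and C3-O2 must break in `C=[CH:3][O:2]O.C/[CH:6]=[CH:4]\N>>C=[CH:3][C@@H:6](C)[C@@H:4](N)[O:2]O`: what barrier does this step have in two kinds of calculation, and what is to be allowed for on a next step of its class? In this step, as in every member of its class, a carbon-carbon bond forms, a carbon-oxygen bond forms, a carbon-oxygen bond breaks and a carbon-carbon double bond becomes a single bond; the members are steps that start from two molecules, all from a public data set and recomputed here. The class takes in which changing bonds share an atom and leaves out all else in a structure; in size the members go up to 10 non-hydrogen atoms.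

One molecule, `C=[CH:3][O:2]O`, is vinyl hydroperoxide: C3 bears one hydrogen and a double bond to a methylene end, and its single bond runs to O2, which bears the hydroxy group of the hydroperoxide. The other molecule, `C/[CH:6]=[CH:4]\N`, is a propene with an amino group on its end carbon, drawn with the methyl and amino groups cis across the C4-C6 double bond. C6 bears the methyl group and one hydrogen; C4 bears the amino group and one hydrogen. The vinyl group passes from O2 to C6, O2 binds to C4, and C4-C6 drops to a single bond. At the saddle point the reacting atoms C3, O2, C4 and C6 form a ring of four atoms. In the product, `C=[CH:3][C@@H:6](C)[C@@H:4](N)[O:2]O`, C6 now bears the vinyl group as well as its methyl group and hydrogen, and C4 bears the hydroperoxy group as well as its amino group and hydrogen. Neither reactant has a stereocentre; C6 and C4 are the two stereocentres of the product as drawn.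

On geometries from B3LYP-D3(BJ)/def2-SVP throughout: electronic energies in the gas phase, with barriers from the separated molecules. From B3LYP-D3(BJ)/def2-SVP to ωB97M-V/def2-TZVP this step's barrier goes from 44.2 kcal/mol to 50.7 kcal/mol: by +6.5 kcal/mol. The class's own record, 179 steps computed alike: a median move of +5.3 kcal/mol, eight of ten from +2.7 kcal/mol to +9.2 kcal/mol: this step lies inside that span. The barrier at B3LYP-D3(BJ)/def2-SVP with the class's median added came within 3.9 kcal/mol of the barrier at ωB97M-V/def2-TZVP in eight of ten or more of these steps: allow for as much on a next step of the class. For this step the sum of 44.2 kcal/mol and the median is 49.5 kcal/mol; the barrier at ωB97M-V/def2-TZVP is 50.7 kcal/mol, 1.2 kcal/mol away, within the allowance; without the median the distance is 6.5 kcal/mol. The 179 steps counted include this step.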